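`COC(=O)[N-:9][N+:1](C)=[CH2:4].C[C:3](C)=[CH2:5]`

Two bonds to make: C4-C5 forms and N9-C3 forms, as drawn in `COC(=O)[N-:9][N+:1](C)=[CH2:4].C[C:3](C)=[CH2:5]>>COC(=O)[N:9]1[N:1](C)[CH2:4][CH2:5][C:3]1(C)C`.

The step drawn here, read from left to right, is a 1,3-dipolar cycloaddition of an azomethine imine to an alkene.

Left side, two molecules. The azomethine imine is an open chain: N9 has the negative formal charge and a methoxycarbonyl group, N1 next to it has the positive formal charge and a methyl group, and N1 is double-bonded to C4, a methylene end. The alkene has a methylene end too, C5, double-bonded to C3, and C3 carries two methyl groups. Right side, one molecule: a neutral five-membered ring, N9, N1, C4, C5, C3, closed by N9-C3. C4-C5 is the new bond between the two methylene ends. N9-C3 is the new bond between the nitrogen with the methoxycarbonyl group and the carbon with the two methyl groups. C4-N1 drops to a single bond. C5-C3 drops to a single bond. In the product, C3 has four neighbours other than hydrogen: N9, C5 and two methyl carbons.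

Electronic energies in the gas phase are used throughout; one set of geometries, optimised at B3LYP-D3(BJ)/def2-SVP, serves both levels; a reaction energy is the difference between the separate, relaxed molecules of the two sides. The reaction energy of this step is -41.0 kcal/mol at B3LYP/def2-SVP, -50.3 kcal/mol at B3LYP-D3(BJ)/def2-SVP: the reaction energy shifts by -9.3 kcal/mol. Among the 238 steps counted for this class, the shift has a median of -8.8 kcal/mol, eight of ten from -10.7 kcal/mol to -7.3 kcal/mol; this step, one of those counted, lies inside that span. As to a further step of the class, the reaction energy at B3LYP-D3(BJ)/def2-SVP is estimated as the one at B3LYP/def2-SVP less 8.8 kcal/mol, allowing 1.9 kcal/mol (how far that span reaches from its median); it is the shift's spread that the margin measures: how near either level comes to the true value is another matter. Worked on this step, -41.0 kcal/mol less 8.8 kcal/mol makes -49.8 kcal/mol, where B3LYP-D3(BJ)/def2-SVP gives -50.3 kcal/mol; the two values lie 0.5 kcal/mol apart, inside the margin.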